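`C1CO[B:6]([CH2:2][CH:7]=[CH2:1])O1.C=C[CH:4]=[O:8]`

How large is the correction to the barrier of this step, and what margin do I keep on a further step of the same class?

Start with the ring of reacting atoms at the saddle point: six atoms, C1, C7, C2, B6, O8 and C4, arranged as a boat. The reaction as drawn is `C1CO[B:6]([CH2:2][CH:7]=[CH2:1])O1.C=C[CH:4]=[O:8]>>C=C[C@@H:4]([CH2:1][CH:7]=[CH2:2])[O:8][B:6]1OCCO1`. The step drawn here, read from left to right, is an allylboration of an aldehyde.

Now take the two molecules in turn. The boron compound `[CH2:1]=[CH:7][CH2:2][B:6]1OCCO1` has B6 in a five-membered ring with two oxygen atoms and two methylene carbons, and B6 also bears an allyl group. In that group, C2 is the methylene carbon bonded to boron, C7 is the middle carbon, and C1 is the terminal methylene carbon, joined to C7 by a double bond. The aldehyde `C=C[CH:4]=[O:8]` is propenal: its carbonyl carbon C4 bears one hydrogen and a vinyl group, and it is double-bonded to O8.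

Two bonds form: C1-C4 closes between the allyl end and the carbonyl carbon, and B6-O8 is a new bond between boron and oxygen. C2-B6 breaks. C1-C7 drops to a single bond, C7-C2 rises to a double bond, and O8-C4 drops to a single bond. In the product `[CH2:2]=[CH:7][CH2:1][C@H:4](C=C)[O:8][B:6]1OCCO1`, C4 bears the oxygen O8 by a single bond and a new allyl chain through C1, with C2 now a terminal methylene carbon, and B6 bears O8.

In this class two molecules meet at the saddle point; level, geometries and harmonic frequencies: B3LYP-D3(BJ)/def2-SVP; ideal gases, 298.15 K, 1 atm each; barriers count from the separated molecules. Three terms lead from the electronic barrier to the free energy of activation: zero-point energy, thermal enthalpy, and minus the temperature times the entropy, each as a change. A correction of +17.2 kcal/mol leads from this step's barrier of 7.4 kcal/mol in electronic energy to 24.6 kcal/mol in free energy. Taken alone the entropy term amounts to +16.8 kcal/mol; joining two freely moving molecules into one unit at the saddle point trades translation and rotation for vibration. Over 56 counted steps of the class: a median correction of +17.2 kcal/mol, +16.3 kcal/mol to +18.2 kcal/mol for four in five; this step's correction lies inside that range. With only the electronic barrier of a further step in hand: add 17.2 kcal/mol, keep 1.0 kcal/mol as margin; at least four of five counted steps lay inside. For this step the sum is 24.6 kcal/mol, the computed barrier 24.6 kcal/mol: a gap of 0.0 kcal/mol, inside the margin. With the geometries unchanged, a better level, ωB97M-V/def2-TZVP, gives this step an electronic barrier of 15.0 kcal/mol.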